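Start with what you can read off the structures as drawn. In `C[C:8]([CH:3]=[CH2:2])=[CH2:6]` a methyl group sits on C8, and C8 carries the two double bonds' inner link to C3, with C2 and C6 at the ends of the unit. In `CO/[CH:7]=[CH:5]/C=O` a methoxy group sits on C7 and a formyl group on C5, and these two carbons share the double bond C5-C7.

Now put the two sides next to each other: `C[C:8]([CH:3]=[CH2:2])=[CH2:6].CO/[CH:7]=[CH:5]/C=O>>CO[C@@H:7]1[CH2:6][C:8](C)=[CH:3][CH2:2][C@H:5]1C=O`. Which bonds have to change? You can see that C2-C5 forms and that C6-C7 forms, so a ring of six carbons closes in the product. In that product C3-C8 has risen to a double bond, while C2-C3, C8-C6 and C5-C7 have each dropped to a single bond. The step drawn here, read from left to right, is a Diels-Alder reaction.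

The calculation locates an endo saddle point, and there the reacting atoms form a ring of six atoms. That saddle point and the minima on both sides were optimised at B3LYP-D3(BJ)/def2-SVP, and every other level here is a single point on those geometries. So you have two open questions. How high is the barrier? And how far does its number differ from level to level?

The setting, unless another is named: electronic energy, B3LYP-D3(BJ)/def2-SVP, the gas phase, with a barrier measured from the separated molecules. The climb to the saddle point comes out as a barrier of 16.7 kcal/mol in electronic energy above the separated molecules at B3LYP-D3(BJ)/def2-SVP in the gas phase. For the step as a whole, the calculation has a -36.6 kcal/mol reaction energy in electronic energy between the separate, relaxed molecules of the two sides at B3LYP-D3(BJ)/def2-SVP in the gas phase.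

What happens with another basis set? On those same geometries you now get a barrier of 16.7 kcal/mol in electronic energy above the separated molecules at B3LYP-D3(BJ)/6-31G(d)//B3LYP-D3(BJ)/def2-SVP in the gas phase. Its figure for the whole step is a -36.3 kcal/mol reaction energy in electronic energy between the separate, relaxed molecules of the two sides at B3LYP-D3(BJ)/6-31G(d)//B3LYP-D3(BJ)/def2-SVP in the gas phase. Going from B3LYP-D3(BJ)/def2-SVP to B3LYP-D3(BJ)/6-31G(d)//B3LYP-D3(BJ)/def2-SVP, in electronic energy in the gas phase, moves the barrier, counted from the separated molecules, by 0.0 kcal/mol: the two values count as about the same.

Now take two other functionals, each with the basis set of the geometry's own level. What does the next level say? The saddle point now stands at a barrier of 14.5 kcal/mol in electronic energy above the separated molecules at PBE0-D3(BJ)/def2-SVP//B3LYP-D3(BJ)/def2-SVP in the gas phase. The two sides of the step are separated by a -46.4 kcal/mol reaction energy in electronic energy between the separate, relaxed molecules of the two sides at PBE0-D3(BJ)/def2-SVP//B3LYP-D3(BJ)/def2-SVP in the gas phase. Put that beside the starting level: going from B3LYP-D3(BJ)/def2-SVP to PBE0-D3(BJ)/def2-SVP//B3LYP-D3(BJ)/def2-SVP, in electronic energy in the gas phase, lowers the barrier, counted from the separated molecules, by 2.2 kcal/mol.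

And the last level on your list? It assigns the saddle point a barrier of 19.9 kcal/mol in electronic energy above the separated molecules at ωB97X-D/def2-SVP//B3LYP-D3(BJ)/def2-SVP in the gas phase. For the whole step it brings a -44.4 kcal/mol reaction energy in electronic energy between the separate, relaxed molecules of the two sides at ωB97X-D/def2-SVP//B3LYP-D3(BJ)/def2-SVP in the gas phase. Finally, going from B3LYP-D3(BJ)/def2-SVP to ωB97X-D/def2-SVP//B3LYP-D3(BJ)/def2-SVP, in electronic energy in the gas phase, raises the barrier, counted from the separated molecules, by 3.2 kcal/mol. Outside that comparison, ωB97M-V/def2-TZVP, which benchmarks usually find more accurate, gives this step a barrier of 23.6 kcal/mol and a reaction energy of -38.4 kcal/mol on the same geometries.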